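In the reaction `C[C:6]1(C)O[C:2](N)=[N:5][C:8]1=O>>C[C:6]1(C)O[C:2]1(N)[N:5]=[C:8]=O`, two methyl groups sit on C6 and an amino group sits on C2 of the reactant, a neutral five-membered ring made up of C6, the ring oxygen, C2, N5 and C8. C6 is bonded to the ring oxygen and to C8, and it carries no hydrogen. C2 is bonded to the amino group and the ring oxygen, and a double bond joins it to N5. N5 bears no hydrogen and no group outside the ring; it links C2 to C8. C8 is a carbonyl carbon, with its oxygen outside the ring, and its two other bonds go to N5 and C6. Steps of two public data sets, computed anew, with the same pattern of forming, breaking and order-changing bonds between the same elements make up its class.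

The step starts at C6 and C8. C6-C8 breaks, which parts the carbonyl carbon from the carbon that bears the methyl groups. C6-C2 forms between the two carbons that already share the ring oxygen. C8-N5 rises to a double bond, and C2-N5 drops to a single bond. One bond forms and one breaks, and the two sides of the reaction are isomers with no formal charges. At the saddle point, C2, N5, C8 and C6 form a ring of four atoms. The product `C[C:6]1(C)O[C:2]1(N)[N:5]=[C:8]=O` holds a new three-membered ring of C6, C2 and the ring oxygen. C2 now bears the amino group and the nitrogen of an isocyanate group, whose carbon is C8.

Both barriers are electronic energies in the gas phase, counted from the minimum at the reactant end of the path, on geometries from B3LYP-D3(BJ)/def2-SVP. At M06-2X/def2-TZVP this step's barrier is 76.9 kcal/mol, at ωB97M-V/def2-TZVP 78.0 kcal/mol: a move by +1.1 kcal/mol. That move has a median of +0.7 kcal/mol in its class (135 steps computed alike) and runs from -1.7 kcal/mol to +2.5 kcal/mol in eight of ten: this step lies inside that span. A next step of this class computed alike: its barrier at M06-2X/def2-TZVP plus the class's median, give or take 2.4 kcal/mol, is what to expect at ωB97M-V/def2-TZVP: it held in eight of ten or more of these steps. This step's own sum, 77.6 kcal/mol, misses its barrier at ωB97M-V/def2-TZVP by 0.4 kcal/mol: within the allowance; with nothing added the two barriers lie 1.1 kcal/mol apart; this step is one of the 135 steps counted.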